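Question: for the ring closure of `[CH2:9]=[CH:8]N([OH:1])C(=C)[NH:7]C` to `C=C1N([O-])[C@@H](C)[N@H+]1C`, how high is the barrier, and how much does the number move when the level of theory is changed on the same set of structures?

Answer. Two bonds have to be made and one has to be broken. N7-C8 forms and C9-H1 forms, while O1-H1 breaks. C8-C9, drawn double in the reactant, drops to a single bond. With labels the step is `C=C(N([OH:1])[CH:8]=[CH2:9])[NH:7]C>>C=C1N([O-:1])[C@@H:8]([CH3:9])[N@H+:7]1C`.

In the reactant, O1 carries H1 and sits on the nitrogen that also bears the vinyl group C8 and C9. N7 is the methylamino nitrogen on the neighbouring alkene carbon. Once N7 is joined to C8, a ring of four atoms is closed in the product. H1 ends on C9, which becomes a methyl group. O1 is left with a formal negative charge and N7 takes a formal positive one. At the saddle point the reacting atoms form a ring of seven atoms.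

The saddle point and the minima on both sides were optimised at B3LYP-D3(BJ)/def2-SVP; the other levels are single points on those structures. As for the convention, barriers are counted from the minimum at the reactant end of the path; unless something else is named they are given in electronic energy, in the gas phase, at B3LYP-D3(BJ)/def2-SVP.

How high is the climb at the geometry's own level? The calculation gives a barrier of 68.3 kcal/mol in electronic energy above the minimum at the reactant end of the path at B3LYP-D3(BJ)/def2-SVP in the gas phase. Where does the product end lie? The calculation gives a reaction energy of 49.5 kcal/mol in electronic energy between the minima at the two ends of the path at B3LYP-D3(BJ)/def2-SVP in the gas phase.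

What comes out when the dispersion term is left off? The calculation gives a barrier of 69.6 kcal/mol in electronic energy above the minimum at the reactant end of the path at B3LYP/def2-SVP//B3LYP-D3(BJ)/def2-SVP in the gas phase. In terms of the shift, set against B3LYP-D3(BJ)/def2-SVP, B3LYP/def2-SVP//B3LYP-D3(BJ)/def2-SVP raises the barrier, counted from the minimum at the reactant end of the path, by 1.3 kcal/mol, both in electronic energy in the gas phase. For the product end the calculation gives a reaction energy of 50.2 kcal/mol in electronic energy between the minima at the two ends of the path at B3LYP/def2-SVP//B3LYP-D3(BJ)/def2-SVP in the gas phase.

What does the next level give for the same climb? The calculation gives a barrier of 68.3 kcal/mol in electronic energy above the minimum at the reactant end of the path at M06-2X/def2-TZVP//B3LYP-D3(BJ)/def2-SVP in the gas phase. In terms of the shift, set against B3LYP-D3(BJ)/def2-SVP, M06-2X/def2-TZVP//B3LYP-D3(BJ)/def2-SVP moves the barrier, counted from the minimum at the reactant end of the path, by 0.1 kcal/mol, which counts as about the same, both in electronic energy in the gas phase. For the product end the calculation gives a reaction energy of 49.7 kcal/mol in electronic energy between the minima at the two ends of the path at M06-2X/def2-TZVP//B3LYP-D3(BJ)/def2-SVP in the gas phase.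

And what does the remaining level give? The calculation gives a barrier of 66.1 kcal/mol in electronic energy above the minimum at the reactant end of the path at ωB97M-V/def2-TZVP//B3LYP-D3(BJ)/def2-SVP in the gas phase. For the product end the calculation gives a reaction energy of 48.2 kcal/mol in electronic energy between the minima at the two ends of the path at ωB97M-V/def2-TZVP//B3LYP-D3(BJ)/def2-SVP in the gas phase. In terms of the shift, set against B3LYP-D3(BJ)/def2-SVP, ωB97M-V/def2-TZVP//B3LYP-D3(BJ)/def2-SVP lowers the barrier, counted from the minimum at the reactant end of the path, by 2.2 kcal/mol, both in electronic energy in the gas phase.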